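How far apart do the two computed barriers of this step lie, and what do I allow for on a next step of its class?

Start with the step as drawn: `C/[N+:9]([O-:6])=[CH:7]/c1ccc(Cl)cc1.C/[CH:4]=[CH:1]/[N+](=O)[O-]>>C[N:9]1[O:6][C@H:1]([N+](=O)[O-])[C@@H:4](C)[C@H:7]1c1ccc(Cl)cc1`. As drawn, from left to right, this step is a 1,3-dipolar cycloaddition of a nitrone to an alkene.

Look at what sits on the reacting atoms. In the nitrone, N9 carries a methyl group and a formal positive charge. It is joined by a double bond to C7 and by a single bond to O6, which carries the formal negative charge. C7 bears one hydrogen and a para-chlorophenyl ring. In the alkene, the double bond runs between C4 and C1. C4 bears one hydrogen and a methyl group, and C1 bears one hydrogen and a nitro group. As drawn, the methyl group and the nitro group stand trans across that double bond.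

Now pair the ends. C7, the carbon of the nitrone, meets C4, the alkene carbon with the methyl group, and the C7-C4 bond forms. O6 meets C1, the alkene carbon with the nitro group, and the O6-C1 bond forms. C7-N9 drops to a single bond, and C4-C1 drops to a single bond. N9 and O6 end up with formal charges of zero.

The product holds a new five-membered ring, an isoxazolidine, built from N9, O6, C1, C4 and C7. Its three drawn stereocentres are C1, now bonded to O6, and C4 and C7, now bonded to each other.

The geometries come from B3LYP-D3(BJ)/def2-SVP; the barriers, electronic energies in the gas phase, count from the separated molecules. At M06-2X/def2-TZVP this step's barrier is 16.0 kcal/mol, at ωB97M-V/def2-TZVP 14.5 kcal/mol: a move by -1.5 kcal/mol. The class's own record, 299 steps computed alike: a median move of -0.7 kcal/mol, eight of ten from -1.3 kcal/mol to -0.2 kcal/mol: this step lies under the lower end of that span. The barrier at M06-2X/def2-TZVP with the class's median added came within 0.6 kcal/mol of the barrier at ωB97M-V/def2-TZVP in eight of ten or more of these steps: allow for as much on a next step of the class. Held against this step: the sum, 15.3 kcal/mol, lies 0.8 kcal/mol from the barrier at ωB97M-V/def2-TZVP, 14.5 kcal/mol: outside the allowance.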